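`C1CCCC(C(c2[c:6]c(OC[CH:1]=[CH2:8])c(c(c2)O)-c2cc(Cl)cc(c2)Cl)=O)C1`

C1-C6 and C8-C1 are the bonds to watch in this step: `C1CCCC(C(c2[c:6]c(OC[CH:1]=[CH2:8])c(c(c2)O)-c2cc(Cl)cc(c2)Cl)=O)C1>>c1(-c2cc(cc(Cl)c2)Cl)c(O)cc([c:6]2c1OC[C@@H:1]2[CH2:8])C(C1CCCCC1)=O`. C1-C6 forms and joins the alkene to the aromatic ring. C8-C1 becomes a single bond. Nothing drawn as a bond on the left is gone on the right. As drawn, the step is a closure of a five-membered ring by an aryl radical at an allyl group.

Now the neighbours. C6 is a ring carbon with an open valence and no hydrogen. On one side of it stands the carbon carrying the cyclohexyl ketone, and on the other the carbon carrying the allyl ether oxygen. That oxygen is tied through a methylene group to C1. C6, the ring carbon next to it, the oxygen, the methylene and C1 make up the new ring. C8 stands outside that ring in the product, as a methylene radical. The dichlorophenyl group stands next to the ether carbon, and the hydroxyl group next to that.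

How close are C1 and C6 at the transition state? And how much has C8-C1 stretched there? The alkene of the reactant shows C8-C1 of length 1.32 Å at the reactant end. The saddle point has C1-C6 of length 2.31 Å at the saddle point, alongside a C8-C1 distance of 1.35 Å in the transition structure. For comparison, the finished bonds show C1-C6 of length 1.53 Å at the product end of the path and a C8-C1 distance of 1.49 Å in the path's last minimum.

How high is the climb to that saddle point? Here, energies are gas-phase electronic energy, measured from the reactant-side minimum. The origin of both geometries and energies is OrbMol v2, which is a neural network potential. The ring closure faces a 3.3 kcal/mol barrier. And where does the step stop? It comes out with a reaction energy of -31.9 kcal/mol, between the path's two minima. The path was followed from a single initial conformer. The potential approximates ωB97M-V with def2-TZVPD.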